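Here is my step: `CC(C)(CC#N)[C:1]#[CH:2].C[S:3][OH:4]>>CC(C)(CC#N)/[CH:1]=[CH:2]/[S@@:3](C)=[O:4]`.

I read the groups. C2 is the end of the alkyne and carries one hydrogen. C1 is joined to a quaternary carbon, and that carbon holds two methyl groups and a methylene that bears the cyano group. On the other molecule, S3 carries a methyl group and O4. O4 carries H4.

Now I compare the two sides. On the right, the former H4 sits on C1 and S3 sits on C2. I count the changes. Two bonds form: C1-H4 and C2-S3. One bond breaks: O4-H4. The triple bond C1-C2 drops to a double bond, and the single bond S3-O4 rises to a double bond. The cyano group, the two methyl groups and the methyl group on S3 stand on both sides as drawn. That settles the atoms, and I move on.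

As drawn, from left to right, this step is a syn addition of a sulfenic acid to an alkyne over five centres, giving the vinyl sulfoxide.

Three questions are open for me. How high is the barrier of this step? What does a change of level do to that number? What separates the two sides in energy?

I fix the geometry next. The saddle point and the minima on both sides were optimised at B3LYP-D3(BJ)/def2-SVP. Every other level here is a single point on those geometries. For my bookkeeping, here the level is B3LYP-D3(BJ)/def2-SVP in the gas phase, energies are told in electronic energy and a barrier is measured from the separated molecules, save where something else is named.

I take the shifts before the barriers, one level at a time. Set against B3LYP-D3(BJ)/def2-SVP, M06-2X/6-31G(d)//B3LYP-D3(BJ)/def2-SVP raises the barrier, counted from the separated molecules, by 5.6 kcal/mol; both barriers are in electronic energy in the gas phase. I write that down and turn to the remaining level. Set against B3LYP-D3(BJ)/def2-SVP, ωB97M-V/def2-TZVP//B3LYP-D3(BJ)/def2-SVP raises the barrier, counted from the separated molecules, by 5.7 kcal/mol; both barriers are in electronic energy in the gas phase.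

Now I want the barriers themselves, in that same order of levels, with the geometry's own level at the head. The barrier in electronic energy above the separated molecules in the gas phase, always with the saddle point and the minima on both sides as optimised at B3LYP-D3(BJ)/def2-SVP, comes to 8.6 kcal/mol at B3LYP-D3(BJ)/def2-SVP, 14.2 kcal/mol at M06-2X/6-31G(d) and 14.3 kcal/mol at ωB97M-V/def2-TZVP.

Last question: the two ends of the path, with each side relaxed on its own. I keep the same order of levels. The step from the alkyne and the sulfur partner to `C[S@@](=O)/C=C/C(C)(C)CC#N` carries a reaction energy of -26.9 kcal/mol in electronic energy between the separate, relaxed molecules of the two sides at B3LYP-D3(BJ)/def2-SVP in the gas phase. I note that and take the next entry. The same step carries a reaction energy of -26.5 kcal/mol in electronic energy between the separate, relaxed molecules of the two sides at M06-2X/6-31G(d)//B3LYP-D3(BJ)/def2-SVP in the gas phase. One entry remains. This step carries a reaction energy of -31.6 kcal/mol in electronic energy between the separate, relaxed molecules of the two sides at ωB97M-V/def2-TZVP//B3LYP-D3(BJ)/def2-SVP in the gas phase.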